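`Cc1ccc([C:6]2=[CH:2][C@@H:4]([SiH3:9])[CH:5]=[CH:3]2)cc1`

The bond to be made is Si9-C5 and the bond to be broken is Si9-C4; you can read both off the reaction as drawn: `Cc1ccc([C:6]2=[CH:2][C@@H:4]([SiH3:9])[CH:5]=[CH:3]2)cc1>>Cc1ccc([C:6]2=[CH:3][C@H:5]([SiH3:9])[CH:4]=[CH:2]2)cc1`. As drawn, from left to right, this step is a [1,5]-sigmatropic shift of a silyl group around a cyclopentadiene ring.

What is the reactant? It is a five-membered carbon ring with two double bonds and two substituents. Walk round the ring and you meet C6, C2, C4, C5 and C3, and C3 is bonded back to C6. C6 bears a para-tolyl group, a benzene ring with a methyl group opposite the point of attachment, and it has no hydrogen. C2, C5 and C3 each carry one hydrogen. The double bonds are C6-C2 and C5-C3. Where is the saturated ring carbon? That is C4, which lies between C2 and C5 and holds one hydrogen and the silyl group, bound through Si9. C4 and C5 are the two ring atoms that are not bonded to C6.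

What has to happen at the silicon? Si9 leaves C4 and lands on C5, its neighbour in the ring. And the ring bonds? Four of them change order: C4-C2 rises to a double bond, C3-C6 rises to a double bond, C5-C3 drops to a single bond and C6-C2 drops to a single bond. No bond between ring atoms forms or breaks, and the ring stays five-membered.

In the product, `Cc1ccc([C:6]2=[CH:3][C@H:5]([SiH3:9])[CH:4]=[CH:2]2)cc1`, the double bonds are C4-C2 and C3-C6, and C5 is the saturated ring carbon, bearing one hydrogen and the silyl group. C4 keeps its hydrogen, and the para-tolyl group stays on C6.

On geometries from B3LYP-D3(BJ)/def2-SVP throughout: electronic energies in the gas phase, with barriers from the reactant at its lowest located minimum. This step's barrier is 14.4 kcal/mol at B3LYP-D3(BJ)/def2-SVP and 14.4 kcal/mol at B3LYP-D3(BJ)/def2-TZVP: it moves by 0.0 kcal/mol. Among the 212 steps of its class computed alike the median move is -0.1 kcal/mol; between -0.5 kcal/mol and +0.3 kcal/mol lie eight of ten: this step lies inside that span. The class's median move, -0.1 kcal/mol, is small: what counts on a next step of this class computed alike is the allowance: the barrier at B3LYP-D3(BJ)/def2-SVP with the median added came within 0.4 kcal/mol of the barrier at B3LYP-D3(BJ)/def2-TZVP in eight of ten or more of these steps. Tried on this step: 14.3 kcal/mol expected, 14.4 kcal/mol found at B3LYP-D3(BJ)/def2-TZVP: off by 0.1 kcal/mol, inside the allowance.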